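`COC(=O)c1ccc([C:1]2=[C:8](C#N)[C:5](=[O:3])[C:10](=[O:4])[O:7]2)cc1`

A: Two bonds have to break, O7-C10 and C10-C5, and none is drawn as forming. C10 leaves the ring with O4 still attached.

B: Draw it out in full, with the labels.

A: As drawn, the reaction is `COC(=O)c1ccc([C:1]2=[C:8](C#N)[C:5](=[O:3])[C:10](=[O:4])[O:7]2)cc1>>COC(=O)c1ccc([C:1]([C:8](C#N)=[C:5]=[O:3])=[O:7])cc1.[C-:10]#[O+:4]`.

B: Which atoms make up the ring on the left, and what do they carry?

A: The ring has five atoms: O7, C1, C8, C5 and C10. C1 carries a benzene ring with a methyl ester group in the para position, and C1 is double-bonded to C8, which carries the cyano group. C5 bears O3 as a carbonyl oxygen, and C10 bears O4 the same way.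

B: And on the right, once C10 has gone?

A: Two species stand there: an open chain and carbon monoxide, made of C10 and O4. In the chain O7 stays on C1, and O7-C1 rises to a double bond. C8-C1 drops to a single bond, and C5-C8 rises to a double bond; in the carbon monoxide, C10-O4 rises to a triple bond. C5 is now bonded to C8 and O3 alone. The cyano group stays on C8.

B: The step drawn here, read from left to right, is a loss of carbon monoxide from a furan-2,3-dione to an alpha-oxoketene.

A: Here barriers are counted from the minimum at the reactant end of the path; unless something else is named they are given in electronic energy, in the gas phase, at B3LYP-D3(BJ)/def2-SVP. Bond orders are Wiberg bond orders in the IAO basis and charges are IAO charges.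

B: Where does the transition state lie?

A: The transition state comes at 57% of the stretch of the path in which the bonds change.

B: How far have the two breaking bonds changed there?

A: The two breaking bonds have made 75% of their change in bond order at the transition state, on average: by that measure (under 40% early, over 60% late) it is late; where it lies on the way, in per cent of the stretch, is another measure.

B: Take C10 and its two breaking bonds, O7-C10 and C10-C5.

A: 49% into the stretch of the path in which the bonds change, the electronic energy at B3LYP-D3(BJ)/def2-SVP in the gas phase stands at 32.1 kcal/mol above the minimum at the reactant end of the path; O7-C10 is 2.11 Å long (bond order 0.22), C10-C5 is 2.07 Å long (0.37).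

B: What is the height of the saddle point?

A: The computed climb is a 32.3 kcal/mol barrier in electronic energy above the minimum at the reactant end of the path at B3LYP-D3(BJ)/def2-SVP in the gas phase. Beside it stands a 28.9 kcal/mol barrier in electronic energy above the minimum at the reactant end of the path at ωB97M-V/def2-TZVP//B3LYP-D3(BJ)/def2-SVP in the gas phase.

B: Then C10 again, with O7-C10 and C10-C5.

A: 75% into the stretch of the path in which the bonds change, the electronic energy at B3LYP-D3(BJ)/def2-SVP in the gas phase stands at 31.5 kcal/mol above the minimum at the reactant end of the path; O7-C10 is 2.34 Å long (bond order 0.10), C10-C5 is 2.42 Å long (0.14). The point at 75% of that stretch is not the path's end: its energy stands 7.9 kcal/mol above the minimum at the product end of the path. The calculation gives a reaction energy in electronic energy between the minima at the two ends of the path at B3LYP-D3(BJ)/def2-SVP in the gas phase that comes to 23.6 kcal/mol.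

B: Do O7-C10 and C10-C5 change together or one after the other?

A: Along the path O7-C10 changes before C10-C5. This step's reaction energy is better taken from ωB97M-V/def2-TZVP, which on the same geometries gives +14.7 kcal/mol.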